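Begin with the frontier orbitals of the two molecules in front of you: partner A is `[CH:6]#[C:4]c1cc(F)cc(F)c1`, which bears C4 and C6, and partner B is `C[B:5](C)[Cl:1]`, which bears Cl1 and B5. Partner A brings the HOMO of partner A at -7.0 eV at B3LYP-D3(BJ)/def2-SVP and the LUMO of partner A at -1.5 eV at B3LYP-D3(BJ)/def2-SVP. Partner B brings the HOMO of partner B at -7.8 eV at B3LYP-D3(BJ)/def2-SVP and the LUMO of partner B at -0.7 eV at B3LYP-D3(BJ)/def2-SVP. Which pairing of orbitals has the narrower gap? The gap from the HOMO of partner A to the LUMO of partner B at B3LYP-D3(BJ)/def2-SVP, 6.3 eV, and the gap from the HOMO of partner B to the LUMO of partner A at B3LYP-D3(BJ)/def2-SVP, 6.3 eV, are about the same. Keep the direction of electron flow as an open question, then, and look at what has to happen.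

Here is the step as drawn: `Fc1cc(F)cc([C:4]#[CH:6])c1.C[B:5](C)[Cl:1]>>C[B:5](C)/[CH:6]=[C:4](/c1cc(F)cc(F)c1)[Cl:1]`. As drawn, from left to right, this step is a haloboration of an alkyne, boron and the halogen adding to one side over four centres.

Read the bonds off the drawing. C6-B5 forms, C4-Cl1 forms, and B5-Cl1 breaks: two bonds form and one breaks. What sits around these atoms? C6 carries the hydrogen, C4 carries the ring with its two fluorine atoms, and B5 carries two methyl groups. So chlorine must travel from boron to carbon while boron attaches to the other alkyne carbon. Does each of these changes keep pace with the others, or does one of them run ahead?

Go to the saddle point, which has a single imaginary frequency of 258i cm-1. The optimised structure has lengths of 1.68 Å for C6-B5 and 2.49 Å for C4-Cl1 and 2.04 Å for B5-Cl1 at the transition state. For comparison, the path ends with a C6-B5 distance of 1.56 Å at the product end of the path and a C4-Cl1 distance of 1.76 Å. At its other end stands a B5-Cl1 distance of 1.79 Å at the reactant end of the path.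

To put a figure on progress, a word on the scale: the bond orders are of Wiberg's kind, in the IAO basis and the charges are IAO charges, at B3LYP-D3(BJ)/def2-SVP. How far has the bond to boron come? C6-B5 has made 68% of its change in bond order at the transition state. And the bond that breaks? B5-Cl1 has made 42% of its change in bond order. What about the chlorine's new bond? C4-Cl1 has made 21% of its change in bond order. In short, at the transition state, C4-Cl1 is less advanced than C6-B5. Where does that place the structure on the path? On average the three forming and breaking bonds stand at 44% of their change in bond order at the transition state, and the saddle point is central.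

Now back to the open question: which partner gives electrons? Partner A has given up 0.33 e of charge at the transition state, and partner B has taken up 0.33 e of charge at the transition state.

How high is the pass? Energies are given in enthalpy at ωB97M-V/def2-TZVP//B3LYP-D3(BJ)/def2-SVP in the gas phase and a barrier is counted from the separated molecules, unless something else is named. The calculation gives a barrier that comes to 17.7 kcal/mol in enthalpy above the separated molecules at ωB97M-V/def2-TZVP//B3LYP-D3(BJ)/def2-SVP in the gas phase.

What does it cost to bend each partner into shape? The electronic distortion energy of partner B at B3LYP-D3(BJ)/def2-SVP in the gas phase, 29.3 kcal/mol, is larger than that of partner A, 17.7 kcal/mol. With the attraction between the bent partners in the account, the 17.7 kcal/mol of electronic energy to distort partner A, the 29.3 kcal/mol of electronic energy to distort partner B and the electronic interaction energy of -34.0 kcal/mol between them add up to the barrier of 13.0 kcal/mol in electronic energy above the separated molecules at B3LYP-D3(BJ)/def2-SVP in the gas phase.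

And where does the step end? The computed balance of the two sides is a reaction energy that comes to -9.2 kcal/mol in enthalpy between the separate, relaxed molecules of the two sides at ωB97M-V/def2-TZVP//B3LYP-D3(BJ)/def2-SVP in the gas phase.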